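How high is the barrier for `CCC[C:5]#[N+:8][S-:1].FC(F)[C:4]#[CH:9]>>CCC[c:5]1[n:8][s:1][c:4](C(F)F)[cH:9]1`?

Two new bonds have to be made: C5-C9 and S1-C4. No bond is drawn as breaking. C5-N8 and C9-C4 stay in place, but each is drawn triple on the left and as a ring bond on the right.

Let us see where those atoms sit, starting with the nitrile sulfide `CCC[C:5]#[N+:8][S-:1]`. Its reacting part is a chain of three atoms, C5, N8 and S1. N8 carries a positive formal charge, S1 carries a negative one, and C5 carries the propyl group. The two ends of that chain, C5 and S1, are the atoms that take up new bonds.

Now the alkyne `[CH:9]#[C:4]C(F)F`. C9 is the terminal carbon and carries a hydrogen, while C4 carries the difluoromethyl group. Each end of the triple bond therefore meets one end of the chain: C9 pairs with C5, and C4 pairs with S1.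

Walk around the product `CCC[c:5]1[cH:9][c:4](C(F)F)[s:1][n:8]1` and you pass S1, N8, C5, C9, C4 and return to S1, which makes a five-membered ring. This ring is an isothiazole, and no formal charge is drawn on it. The bond between nitrogen and sulfur is there on both sides of the arrow. The propyl group stays on C5, the difluoromethyl group stays on C4, and C9 keeps its hydrogen, so the difluoromethyl group ends up on the carbon next to sulfur.

C5-C9 and S1-C4 both form in the same step, which leaves one saddle point to ask about.

Each number in a solvent rests on single points at the gas-phase geometries, in electronic energy at B3LYP-D3(BJ)/def2-SVP, and is set against the gas phase; the barrier is counted from the complex of the two partners; up to 0.5 kcal/mol counts as about the same.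

For these two partners the calculation arrives at a barrier of 12.9 kcal/mol in the gas phase.

With the conductor-like model, acetonitrile raises the barrier by 0.2 kcal/mol; toluene raises it by 0.1 kcal/mol: both count as about the same as in the gas phase.

With SMD, acetonitrile leaves the barrier unchanged to the tenth of a kcal/mol; toluene raises it by 0.5 kcal/mol: both count as about the same as in the gas phase.

For each solvent the two continuum models, the conductor-like one and SMD, give barriers within 0.5 kcal/mol of each other.

By charge is meant the IAO charge.

The labelled atoms are, as drawn, the sulfur S1, the nitrogen N8 and the carbons C4, C5 and C9, and at them C5-C9 and S1-C4 form, while C5-N8 and C9-C4 are drawn triple on the left and as ring bonds on the right.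

The labelled atoms bear about as much charge, whatever its sign, at the transition state as at the reactant end of the path.

In every 100 steps computed alike whose labelled atoms bear about as much charge, signs aside, at the transition state, acetonitrile in the conductor-like model lowers the barrier in 51, raises it in 16 and leaves it about the same in 33: this step belongs to the 33 with about the same barrier; in SMD acetonitrile leaves this step's barrier about the same.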